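The cyclic partner `[CH2:2]=[N+:3]1CCC(=O)[N-:1]1` offers two reacting atoms: the methylene carbon C2, double-bonded to the formally positive N3, and the formally negative N1, which is bonded to N3 and to the carbonyl carbon. Its alkyne partner, here `C[C:6]#[C:5]c1ccc(Cl)cc1`, has a methyl group on C6 and the group that varies on C5. The 4-chlorophenyl member shows the change as drawn: `O=C1CC[N+:3](=[CH2:2])[N-:1]1.C[C:6]#[C:5]c1ccc(Cl)cc1>>C[C:6]1=[C:5](c2ccc(Cl)cc2)[CH2:2][N:3]2CCC(=O)[N:1]21`. All six members share this reaction. C2-C5 and N1-C6 are new bonds, C2-N3 drops to a single bond, and C5-C6, triple in the alkyne, is drawn double in the product.

The members differ only in the group on C5. Five of them bear a phenyl ring attached directly to C5: 4-chlorophenyl and 4-fluorophenyl carry the halogen para to that attachment, 3-chlorophenyl and 3-fluorophenyl carry it meta, and pentafluorophenyl, `C[C:6]#[C:5]c1c(F)c(F)c(F)c(F)c1F`, has fluorine on all five remaining ring carbons. The sixth, cyanomethyl, `C[C:6]#[C:5]CC#N`, has a methylene group between C5 and the cyano group, and no ring stands on C5.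

From these structures the forecaster reasoned that negative charge would gather on C5 as the ring closes. It reasoned that a group able to withdraw electrons and spread that charge would bring the barrier down. The forecaster judged that the pentafluorophenyl ring would be the strongest acceptor, and that its conjugation with C5 would give the lowest barrier. The forecaster reasoned that a meta halogen would act by induction alone, and that a para halogen would partly cancel its pull through lone-pair donation. It judged that chlorine would be the slightly stronger net acceptor than fluorine in either position. The forecaster expected that 3-chlorophenyl would come next, then 3-fluorophenyl, then 4-chlorophenyl, then 4-fluorophenyl. The forecaster expected that cyanomethyl would give the highest barrier because one saturated carbon would separate its acceptor from C5 and would allow no conjugation.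

Energies are given in electronic energy at ωB97M-V/def2-TZVP//B3LYP-D3(BJ)/def2-SVP in the gas phase and a barrier is counted from the complex of the two partners, unless something else is named. The blind forecast that the barriers would rise in the order the pentafluorophenyl member, the 3-chlorophenyl member, the 3-fluorophenyl member, the 4-chlorophenyl member, the 4-fluorophenyl member and the cyanomethyl member holds as far as the calculation tells them apart: in rising order of the barrier in electronic energy above the complex of the two partners at ωB97M-V/def2-TZVP//B3LYP-D3(BJ)/def2-SVP in the gas phase: the pentafluorophenyl member, 17.5 kcal/mol; the cyanomethyl member, 19.3 kcal/mol, and the 3-fluorophenyl member, 19.4 kcal/mol, and the 3-chlorophenyl member, 19.5 kcal/mol, and the 4-chlorophenyl member, 20.0 kcal/mol, and the 4-fluorophenyl member, 20.2 kcal/mol, about the same. The six barriers cover a range of 2.7 kcal/mol between the lowest and the highest value of the barrier in electronic energy above the complex of the two partners at ωB97M-V/def2-TZVP//B3LYP-D3(BJ)/def2-SVP in the gas phase in the series. The corresponding span is a range of 1.6 kcal/mol between the lowest and the highest value of the barrier in electronic energy above the complex of the two partners at B3LYP-D3(BJ)/def2-SVP in the gas phase in the series.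

Which other quantities differ from member to member? The reaction energy is one. With the ring bearing five fluorines on C5, the calculation gives a reaction energy of -50.7 kcal/mol in electronic energy between the minima at the two ends of the path at ωB97M-V/def2-TZVP//B3LYP-D3(BJ)/def2-SVP in the gas phase for the pentafluorophenyl member. The methylene group on C5 comes with a reaction energy of -50.0 kcal/mol in electronic energy between the minima at the two ends of the path at ωB97M-V/def2-TZVP//B3LYP-D3(BJ)/def2-SVP in the gas phase for the cyanomethyl member. A para chlorine on the ring comes with a reaction energy of -48.1 kcal/mol in electronic energy between the minima at the two ends of the path at ωB97M-V/def2-TZVP//B3LYP-D3(BJ)/def2-SVP in the gas phase for the 4-chlorophenyl member.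

Next comes the saddle point itself. The charges are IAO charges and the bond orders are of Wiberg's kind, in the IAO basis, at B3LYP-D3(BJ)/def2-SVP. The transition state is early in all six members. The two forming bonds have made 29% of their change in bond order on average at the transition state of the pentafluorophenyl member, and the two forming bonds have made 29% of their change in bond order on average at the transition state of the cyanomethyl member.

Distances come next. The ring bearing five fluorines has lengths of 2.19 Å for C2-C5 and 2.23 Å for N1-C6 at the transition state of the pentafluorophenyl member. Among the meta halogens, the optimised structures have lengths of 2.17 Å for C2-C5 and 2.26 Å for N1-C6 at the transition state of the 3-chlorophenyl member and lengths of 2.17 Å for C2-C5 and 2.25 Å for N1-C6 at the transition state of the 3-fluorophenyl member. The para halogens have lengths of 2.17 Å for C2-C5 and 2.29 Å for N1-C6 at the transition state of the 4-chlorophenyl member and lengths of 2.17 Å for C2-C5 and 2.30 Å for N1-C6 at the transition state of the 4-fluorophenyl member. With the methylene group on C5, the saddle point has lengths of 2.14 Å for C2-C5 and 2.35 Å for N1-C6 at the transition state of the cyanomethyl member.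

How evenly do the two new bonds form? The pentafluorophenyl ring and the meta halogens come with a synchronicity of 0.89 at the transition state of the pentafluorophenyl member, a synchronicity of 0.85 at the transition state of the 3-chlorophenyl member and a synchronicity of 0.86 at the transition state of the 3-fluorophenyl member. The para halogens come with a synchronicity of 0.82 at the transition state of the 4-chlorophenyl member and a synchronicity of 0.81 at the transition state of the 4-fluorophenyl member. The cyanomethyl group comes with a synchronicity of 0.76 at the transition state of the cyanomethyl member.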